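Notes to self, groups at the reacting atoms first. The azide `c1ccc(C[N:9]=[N+:1]=[N-:5])cc1` has a benzyl group on N9: a methylene carbon links N9 to a phenyl ring. The alkyne `FC(F)(F)[C:7]#[CH:4]` has a trifluoromethyl group on C7, and C4 is its terminal carbon, with one hydrogen. Full reaction as drawn: `c1ccc(C[N:9]=[N+:1]=[N-:5])cc1.FC(F)(F)[C:7]#[CH:4]>>FC(F)(F)[c:7]1[n:9](Cc2ccccc2)[n:1][n:5][cH:4]1`.

As drawn, from left to right, this step is a 1,3-dipolar cycloaddition of an azide to an alkyne.

Two bonds form. N9-C7 forms between the benzyl-bearing nitrogen of the azide and the alkyne carbon with the trifluoromethyl group, and that makes those two groups substituents on neighbouring atoms of the product ring. N5-C4 forms between the terminal nitrogen of the azide and the alkyne carbon with the hydrogen. The product ring has five atoms, and going round it gives C7, N9, N1, N5, C4 and back to C7. C7-C4 is drawn as a triple bond in the alkyne and as a ring bond in the product. In the azide as drawn, N1 is the middle nitrogen and has the formal positive charge, and N5 has the formal negative charge. The product is drawn with no formal charges. The new ring holds three nitrogens in a row, with N1 between N9 and N5, and two carbons side by side.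

No structure was relaxed in a solvent model: each such model acts on the gas-phase geometries as they are; as its zero a barrier has the separated molecules; every barrier here is an electronic energy at B3LYP-D3(BJ)/def2-SVP.

This step's barrier is 7.8 kcal/mol in the gas phase and 9.2 kcal/mol in a conductor-like polarizable continuum model of toluene; that makes a shift of +1.4 kcal/mol.

Among the steps counted for the class, 486 in all, the same change of medium shifts the barrier by +1.1 kcal/mol in the median, and by +0.6 kcal/mol to +1.7 kcal/mol in eight of ten; this step, itself counted, lies within that span.

If a further step of this class is in question, add 1.1 kcal/mol to the value in the gas phase, and the result estimates that step's barrier in the conductor-like model of toluene, in most cases within 0.6 kcal/mol, the span's greatest distance from the median; what the margin covers is the shift's spread among the counted steps, not a model's error; more than half of the median shift is margin here (0.6 kcal/mol of 1.1 kcal/mol): the direction carries to a further step, the size much less so.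

Taking this step as the case, 7.8 kcal/mol plus 1.1 kcal/mol is 8.9 kcal/mol; the calculation in the conductor-like model of toluene gives 9.2 kcal/mol, so that 0.3 kcal/mol lies between the two, inside the margin; without the 1.1 kcal/mol of the rule the gap is 1.4 kcal/mol.

How often such an estimate holds was counted on some computed cases of the class; for further cases it may hold less often.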